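`C=[C:6](C/[C:13](N)=[CH:7]\N)[C:1](C)=O>>C=[C:6]1C[C:13]1(N)[CH:7](N)[C:1](C)=O` is the first reaction, and `C[C:2]1=[N:12]C[CH2:10][CH:9]=[N:8]1>>C[C:2]1=[N:8][CH2:9][CH:10]2C[N:12]12` is the second reaction. When an acetyl group shifts along a carbon chain while a three-membered carbon ring shuts, and when a ring hydrogen hops to its neighbour while an aziridine shuts on a six-membered ring with two carbon-nitrogen double bonds, how close do the two barriers lie, in electronic energy and in free energy?

Start with the first reaction and read its starting molecule along the chain. It is open, with no ring anywhere. A terminal methylene is double-bonded to C6. C6 has two further neighbours: C1, the carbonyl carbon of an acetyl group, and a chain methylene. That chain methylene runs on to C13. C13 bears an amino group and is double-bonded to C7, and C7 bears a second amino group and one hydrogen. One end of the chain is a ketone sitting on a carbon-carbon double bond, and the other end is a double bond with an amino group on each of its carbons.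

Now the changes. C1-C6 breaks, and the acetyl group comes off C6. C1-C7 forms, and the acetyl group sits on C7 from there on. C7 ends up holding the acetyl group, its amino group and its hydrogen. C13-C6 forms as well, and this new bond closes a three-membered ring of C6, the chain methylene and C13. C13-C7 drops to a single bond. The terminal methylene keeps its double bond to C6, now outside the ring. C1 keeps its methyl group and its oxygen. Two carbon-carbon double bonds go in and one comes out, and the carbonyl stands on both sides of the arrow. What is there at the end that was not there at the start is a methylenecyclopropane with an amino group on C13 and the acetyl-bearing carbon C7 on that same ring atom. At the transition state the reacting atoms form a ring of four atoms: C1, C6, C13 and C7. The starting molecule has twelve bonds to hydrogen: three in the methyl group, two at the terminal methylene, two at the chain methylene, four on the two amino nitrogens and one on C7. The product has twelve too, and none of them is among the bonds that change.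

Turn to the second reaction. Its starting molecule is a six-membered ring of four carbons and two nitrogens. C2 carries a methyl group, is double-bonded to N12 and is singly bonded to N8. N12 runs on to a ring methylene, that methylene to C10, and C10 to C9. C9 is double-bonded to N8 and carries one hydrogen. C10 is a second ring methylene, and one of its two hydrogens is H10. Reading from N12 through C2 and N8 to C9, the ring holds a double bond, a single bond and a double bond in a row.

The changes run along that stretch. H10 moves to the neighbouring ring carbon: C10-H10 breaks and C9-H10 forms. C10-N12 forms across the ring methylene, and this new bond closes a three-membered ring of C10, the ring methylene and N12. The same bond also closes a five-membered ring of C2, N8, C9, C10 and N12. C2-N12 drops to a single bond, C2-N8 rises to a double bond and C9-N8 drops to a single bond. C9 ends as a methylene holding the former H10, C10 ends with one hydrogen, and N12 ends with three single bonds, to C2, the ring methylene and C10. What is there at the end is a bicycle: an aziridine fused to a five-membered ring with one carbon-nitrogen double bond. At the transition state the reacting atoms form a ring of six atoms: H10, C9, N8, C2, N12 and C10. The starting molecule has eight bonds to hydrogen, all on carbon: three in the methyl group, two at the ring methylene, two on C10 and one on C9. The product has eight too.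

Now the two drawings next to each other. In each, two bonds form and one breaks. In each, something moves from one atom to another: a whole acetyl group in the first reaction, one hydrogen in the second reaction. Each product holds a three-membered ring that its starting molecule lacks, of three carbons in the first reaction and of two carbons and a nitrogen in the second reaction. The drawings part in other ways too. The first reaction starts from an open chain with seven carbons, two nitrogens and an oxygen; the second reaction starts from a methyl-bearing ring with five carbons and two nitrogens in all. The bond that breaks joins two carbons in the first reaction and a carbon and a hydrogen in the second reaction.

Side by side, in the second reaction a hydrogen is among the atoms whose bonds form or break, in the first reaction none is; both start from one molecule and end as one; the two are paired because their electronic barriers lie within 5.0 kcal/mol, their heavy atoms within three, they share no molecule and are not of one class. Every atom in both drawings is neutral as written.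

All barriers here stand at ωB97M-V/def2-TZVP on geometries from B3LYP-D3(BJ)/def2-SVP in the gas phase; each barrier is counted from the minimum at the reactant end of the path. A frequency calculation at B3LYP-D3(BJ)/def2-SVP gives the zero-point and thermal terms; the temperature is 298.15 K. From electronic energy to free energy, the first reaction's barrier in kcal/mol reads 63.8 (electronic energy), 61.9 (zero-point energy added), 61.5 (enthalpy), 62.0 (free energy, harmonic, 1 atm), 62.3 (free energy, low modes after Grimme, 1 M). For the second reaction, in kcal/mol: 64.5 in electronic energy, 61.3 with zero-point energy, 61.2 as an enthalpy, 61.0 as a free energy (harmonic, 1 atm), 61.3 as a free energy (low modes after Grimme, 1 M). Moving the standard state from 1 atm to 1 M leaves both free-energy barriers as they are: in each reaction one species goes in and one saddle point comes out. The low modes' treatment after Grimme moves the first reaction's barrier by +0.3 and the second's by +0.3 kcal/mol in the last step, apart from the standard state.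

In electronic energy and in free energy (low modes after Grimme, 1 M) alike the two barriers lie within 1.0 kcal/mol of each other. Zero-point energy gives +1.3, the step to enthalpy -0.3, the step to free energy +0.7 and the last step 0.0 kcal/mol to the first reaction's barrier less the second's: in sum +1.7 kcal/mol, from -0.7 kcal/mol in electronic energy to +1.0 kcal/mol in free energy (low modes after Grimme, 1 M); a plus raises the first reaction's barrier against the second's. Of the four steps zero-point energy moves the gap most; among pairs of this kind (a hydrogen at the changing bonds in one reaction alone; both from one molecule to one) drawn as this one is, computed alike, in which one step leads at all, it is that step in 74 of every 100. Zero-point energy shifts the second reaction's barrier by -3.2 and the first reaction's by -1.9 kcal/mol; 1.3 kcal/mol lies between the two steps, and the lower one is the second reaction's.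

C10-H10, the bond that breaks in the second reaction, sits on the ring carbon between the ring methylene and C9. In the calculation, above 2,500 cm-1 the first reaction has twelve modes in the reactant and twelve at the saddle point, the second eight and seven; in both the first count equals the number of bonds to hydrogen atoms; C10-H10, the one bond to hydrogen that breaks in the second reaction, stands beside one such mode that is missing at its saddle point; the first reaction has no bond to hydrogen that breaks and keeps every such mode. Over the bonds to hydrogen in both drawings and over everything else, the modes above 2,500 cm-1 move the first reaction's barrier by -0.5 and the second's by -4.3 kcal/mol: the second reaction's part is the lower by 3.8 kcal/mol; all other modes together move the first's by -1.4 and the second's by +1.1 kcal/mol. Back at the acetyl shift and the hydrogen shift, in this pair, as in 79 of 100 of its kind, the lower zero-point step is that of the reaction with a hydrogen among the atoms whose bonds form or break; here every pair of the kind is counted, whichever step leads, and only the two zero-point steps are compared. Stretches of bonds to hydrogen make up the modes above 2,500 cm-1; the second reaction's saddle point has one such stretch fewer than the reactant, that of the bond to hydrogen that breaks, and that stretch's zero-point energy comes off the barrier; all other modes together take back 2.5 kcal/mol of the 3.8 kcal/mol that the modes above 2,500 cm-1 put between the two zero-point steps.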